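`C[C@H](C(F)F)[c:2]1[n:9][s:4][c:1](=O)[o:7]1`

What can be read from the drawing alone, and what has to wait for a number? The ring has five atoms: C2, N9, S4, C1 and O7. C2 carries the one substituent on the ring, a branched carbon that bears a methyl group, a difluoromethyl group and a hydrogen. C1 sits between S4 and O7 and carries a carbonyl oxygen outside the ring. N9 joins C2 to S4, and O7 closes the ring back to C2. So C2 has a nitrogen and an oxygen as ring neighbours, and C1 has a sulfur and an oxygen.

The step as drawn is `C[C@H](C(F)F)[c:2]1[n:9][s:4][c:1](=O)[o:7]1>>C[C@H](C(F)F)[C:2]#[N+:9][S-:4].O=[C:1]=[O:7]`. As drawn, from left to right, this step is a loss of carbon dioxide from a 1,3,4-oxathiazol-2-one to a nitrile sulfide.

Going from left to right, the drawing asks for two bonds to break, C2-O7 and S4-C1. On the right, C2-N9 is drawn as a triple bond and C1-O7 as a double bond of carbon dioxide. N9 carries a formal positive charge there and S4 a formal negative one. Every bond drawn on the right joins atoms already joined on the left. That is as far as the drawing goes. Four matters stay open: how high the barrier is, which breaking bond moves first, where the transition state lies, and how many stages the path has.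

From the structures alone, the forecaster reasoned about all four. The forecaster reasoned that the side chain on C2 would be a spectator. It thought that the ring itself would set the barrier. It argued that two bonds would have to break with only partial compensation from the forming multiple bonds. It guessed a figure for the barrier on those grounds of its own.

The forecaster judged the sulfur-carbonyl bond to be the weaker of the two breaking bonds. It expected the electrons of that bond to end up as the charge on sulfur. It thought that C2-O7 would be a stiffer, ester-like bond. S4-C1 should lengthen first, and C2-O7 should follow. The forecaster pictured the carbon dioxide fragment straightening during that second move.

The forecaster reasoned that the ring would have to open substantially before the triple bond could form. It concluded that the transition state should sit around the middle of the path. It expected one transition state and a single stage for the whole process.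

Each of these needs testing, and any test needs its conventions stated. The level is B3LYP-D3(BJ)/def2-SVP in the gas phase and the energies are given in electronic energy, unless something else is named; a barrier is counted from the minimum at the reactant end of the path. The second convention concerns the bonds. Bond orders are Wiberg bond orders in the IAO basis.

Where do the two breaking bonds stand near the start of the stretch? At 1% of the stretch of the path in which the bonds change the electronic energy at B3LYP-D3(BJ)/def2-SVP in the gas phase is 3.2 kcal/mol above the minimum at the reactant end of the path, with C2-O7 at 1.44 Å (bond order 0.97), S4-C1 at 1.85 Å (0.98).

The next thing to look at is the top of the path. Where does it lie? The transition state comes at 49% of the stretch of the path in which the bonds change. And how high does it stand? The calculation finds a barrier in electronic energy above the minimum at the reactant end of the path at B3LYP-D3(BJ)/def2-SVP in the gas phase that comes to 33.0 kcal/mol. Beside that stands a barrier in electronic energy above the minimum at the reactant end of the path at ωB97M-V/def2-TZVP//B3LYP-D3(BJ)/def2-SVP in the gas phase that comes to 40.0 kcal/mol. The blind forecast of 33.0 kcal/mol for the barrier in electronic energy above the minimum at the reactant end of the path at B3LYP-D3(BJ)/def2-SVP in the gas phase is exactly the calculated value and counts as a hit.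

An energy alone leaves the atoms unseen. What do the two breaking bonds look like at the top? At 49% of the stretch of the path in which the bonds change the electronic energy at B3LYP-D3(BJ)/def2-SVP in the gas phase is 33.0 kcal/mol above the minimum at the reactant end of the path, with C2-O7 at 2.06 Å (bond order 0.25), S4-C1 at 2.19 Å (0.53). Which of them has come the greater distance there? C2-O7 is further along than S4-C1 at the transition state.

One point could mislead, so what about the whole stretch? At what place does each bond pass the middle of its own change? C2-O7 reaches half of its change at 31% of the stretch of the path in which the bonds change, and S4-C1 reaches half of its change at 49% of that stretch. As to the sequence, the blind forecast that S4-C1 would change before C2-O7 along the path does not hold: along the path S4-C1 lags behind C2-O7.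

Do these changes fall into separate stages along the path? The forecast that the path would run in one stage holds: along the path the bonds change in one stage. One matter remains, the position of the transition state: the forecast that the transition state would be central does not hold: judged by how far the bond changes have come, the transition state is late.

What is left of the two bonds at the far edge of the stretch? At 100% of the stretch of the path in which the bonds change the electronic energy at B3LYP-D3(BJ)/def2-SVP in the gas phase is 18.0 kcal/mol above the minimum at the reactant end of the path, with C2-O7 at 2.57 Å (bond order 0.01), S4-C1 at 2.69 Å (0.11). The point at 100% of that stretch is not the path's end: its energy stands 8.2 kcal/mol above the minimum at the product end of the path. The calculation gives a reaction energy in electronic energy between the minima at the two ends of the path at B3LYP-D3(BJ)/def2-SVP in the gas phase that comes to 9.8 kcal/mol.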